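`[N-:1]=[N+:7]=[O:4].C[C:2]#[C:5]c1ccccc1Cl`

O4-C2 and N1-C5 are the two bonds to make, and both can be read off the reaction as drawn: `[N-:1]=[N+:7]=[O:4].C[C:2]#[C:5]c1ccccc1Cl>>C[c:2]1[o:4][n:7][n:1][c:5]1-c1ccccc1Cl`. As drawn, from left to right, this step is a 1,3-dipolar cycloaddition of nitrous oxide to an alkyne.

Nitrous oxide, on the left, is a chain of three atoms with N7 in the middle, double-bonded to N1 on one side and to O4 on the other. The drawing puts a positive charge on N7 and a negative charge on N1. Its partner is an alkyne with a triple bond between C2 and C5. C2 carries a methyl group. C5 carries a benzene ring, with a chlorine on the ring carbon next to the point of attachment. O4 and N1 bring no substituent of their own. The product is one neutral molecule built on a five-membered ring of one oxygen, two nitrogens and two carbons, in which O4 is bonded to C2, N1 to C5, N7 to both O4 and N1, and C2 to C5. No bond breaks outright. O4-N7 drops to a single bond. The product has no triple bond and no formal charges.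

Each reaction energy is taken between the separate, relaxed molecules of the two sides; the geometries come from B3LYP-D3(BJ)/def2-SVP and stay the same at both levels; the energies are electronic, in the gas phase. The reaction energy of this step is -37.4 kcal/mol at B3LYP/def2-SVP, -43.5 kcal/mol at B3LYP-D3(BJ)/def2-SVP: a shift of -6.1 kcal/mol. Over 119 counted steps of this class, the shift has its median at -4.3 kcal/mol; -6.0 kcal/mol to -3.9 kcal/mol holds eight of ten; this step is among those counted and lies under that span. For a further step in this class, the class's rule gives that step's reaction energy at B3LYP-D3(BJ)/def2-SVP as the one at B3LYP/def2-SVP less 4.3 kcal/mol, with a margin of 1.7 kcal/mol, as far as that span reaches from the median; what the margin covers is the shift's spread among the counted steps, not the error of either level. Worked on this step, -37.4 kcal/mol less 4.3 kcal/mol makes -41.7 kcal/mol; at B3LYP-D3(BJ)/def2-SVP the calculation gives -43.5 kcal/mol; the difference, 1.8 kcal/mol, is outside the margin; if the 4.3 kcal/mol is left out, the gap comes to 6.1 kcal/mol.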